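`O=[C:1]1[CH:9]=[C:2](c2ccccc2)[C@H:5]1C1OCCO1>>O=[C:1]=[CH:9]/[C:2](c1ccccc1)=[CH:5]/C1OCCO1`

`CC(=O)O[C@@H:5]1[C:1](=O)[CH:9]=[C:2]1c1ccccc1>>CC(=O)O/[CH:5]=[C:2](\c1ccccc1)[CH:9]=[C:1]=O`

Each of the two reactions drawn here, read from left to right, is an electrocyclic ring opening of a cyclobutenone to a vinylketene.

One change separates the two structures: the group on C5. The 1,3-dioxolan-2-yl member carries a five-membered ring of three carbons and two oxygens there, attached through the ring carbon that stands between the two oxygens. The acetoxy member carries an acetyl unit attached through an oxygen, so the group's bond to C5 is a carbon-oxygen bond.

Everything else is shared. Each reactant has a four-membered ring, running C1, C9, C2, C5 and back to C1. C1 is the ketone carbon, C9 carries one hydrogen and is double-bonded to C2, C2 carries the phenyl ring, and C5 carries one hydrogen and the varied group.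

The bond changes are the same in both reactions. C1-C5 breaks, and no new bond forms between atoms that were apart in the reactant. C1-C9 rises to a double bond, C2-C5 rises to a double bond, and C9-C2 drops to a single bond.

Position of the varied group: directly on C5, an end of the breaking bond. The phenyl ring sits on C2, an end of two of the bonds that change order.

Each product is an open chain. The ketene unit, with oxygen on C1 and C1 double-bonded to C9, is joined through C9-C2 to an alkene between C2 and C5, with the phenyl ring on C2 and the varied group on C5.

A gap is called only where it is larger than 1.0 kcal/mol; both members' barriers are counted from the reactant at its lowest located minimum; both media are asked on one set of geometries, optimised in the gas phase; the barriers are told in electronic energy, all of them at B3LYP-D3(BJ)/def2-SVP.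

In the gas phase the calculation gives 26.6 kcal/mol for the 1,3-dioxolan-2-yl member and 23.6 kcal/mol for the acetoxy member; the acetoxy member's is the lower by 3.0 kcal/mol.

The barriers in a conductor-like polarizable continuum model of toluene are 27.3 kcal/mol for the 1,3-dioxolan-2-yl member and 24.1 kcal/mol for the acetoxy member; the gap is 3.2 kcal/mol, and the lower barrier is the acetoxy member's.

Going from the gas phase to the conductor-like model of toluene, the barrier of the 1,3-dioxolan-2-yl member moves by +0.7 kcal/mol, that of the acetoxy member by +0.5 kcal/mol; the gap between the two, counted as the acetoxy member's barrier less the 1,3-dioxolan-2-yl member's, changes from -3.0 kcal/mol to -3.2 kcal/mol, by 0.2 kcal/mol.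

Across 350 counted pairs of 307 reactions in this class, the same change of medium moves a barrier by 0.8 kcal/mol in the median and a pair's gap by 0.2 kcal/mol, sizes without sign; eight of ten gaps move by 0.4 kcal/mol or less; counted over the 237 pairs whose gap is called in the gas phase: the same order in the conductor-like model of toluene in 224, the other order in none, too close to call in 13; this pair is one of those counted.

Turning to a further pair of the class, carry the gap over from the gas phase to the conductor-like model of toluene unchanged and allow 0.4 kcal/mol, which covers eight cases of ten; a single barrier is another matter: its median move, 0.8 kcal/mol, is at least twice the gap's, 0.2 kcal/mol; what is counted is how the change of medium carries through a pair, not the error of the continuum model.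

Worked on this pair: a move of 0.2 kcal/mol, within the 0.4 kcal/mol that eight of ten keep; the pair's order holds: the acetoxy member has the lower barrier in the gas phase and in the conductor-like model of toluene.

How often such an estimate holds was counted on some computed cases of the class; for further cases it may hold less often.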